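Start with what sits at the reacting atoms. In `Cl[C:4]#[N+:3][O-:2]`, a nitrile oxide, C4 carries a chlorine atom and a triple bond to N3, and N3 carries O2; as drawn, N3 has a formal plus charge and O2 a formal minus charge. In `COC(=O)[C:6]1=[CH:9]C(=O)C=CC1=O`, a benzoquinone with a methyl ester on its ring, the reacting double bond is C9-C6, inside a six-membered ring. That ring also holds two ketone carbonyls, opposite each other, and one other carbon-carbon double bond. C6 carries the methyl ester group, and its other ring neighbour is a ketone carbonyl carbon. C9 carries a hydrogen, and its other ring neighbour is the other ketone carbonyl carbon. The two alkene carbons therefore differ by one substituent: ester on C6, hydrogen on C9.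

The whole step as drawn: `Cl[C:4]#[N+:3][O-:2].COC(=O)[C:6]1=[CH:9]C(=O)C=CC1=O>>COC(=O)[C@:6]12C(=O)C=CC(=O)[C@H:9]1[C:4](Cl)=[N:3][O:2]2`.

As drawn, from left to right, this step is a 1,3-dipolar cycloaddition of a nitrile oxide to an alkene.

Two bonds form, C4-C9 and O2-C6. The chlorine-bearing carbon joins the hydrogen-bearing alkene carbon, and the oxygen end joins the ester-bearing alkene carbon. In the same step C9-C6 drops to a single bond. C4-N3 is a triple bond on the left and a double bond on the right. The formal charges on N3 and O2 are gone on the right. New in the product is a five-membered ring of O2, N3, C4, C9 and C6, fused to the six-membered ring along C9-C6, with C6 and C9 as stereocentres. The chlorine stays on C4, and the two ketone carbonyls and the other ring double bond stand as drawn in the quinone.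

The geometries come from B3LYP-D3(BJ)/def2-SVP; the barriers, electronic energies in the gas phase, count from the complex of the two partners. The two molecules first bind to a complex that lies 8.2 kcal/mol below them at B3LYP-D3(BJ)/def2-SVP; the saddle point lies above that complex and 1.5 kcal/mol below the separated molecules: hence the barriers here count from the complex. Keep basis-set superposition in mind: with a double-zeta basis, partners that sit close use each other's basis functions, so the complex and the saddle point both come out a few kcal/mol too low relative to the separated molecules. Between B3LYP-D3(BJ)/def2-SVP and B3LYP-D3(BJ)/def2-TZVP this step's barrier moves by +1.4 kcal/mol: from 6.7 kcal/mol to 8.1 kcal/mol. Of its class 1,474 steps are computed alike: for them that move has a median of +0.7 kcal/mol, and eight of ten lie between +0.1 kcal/mol and +1.2 kcal/mol: this step lies over the upper end of that span. A next step of this class computed alike: its barrier at B3LYP-D3(BJ)/def2-SVP plus the class's median, give or take 0.6 kcal/mol, is what to expect at B3LYP-D3(BJ)/def2-TZVP: it held in eight of ten or more of these steps. On this step itself 6.7 kcal/mol with the median added gives 7.4 kcal/mol, 0.7 kcal/mol from the 8.1 kcal/mol at B3LYP-D3(BJ)/def2-TZVP: outside that allowance; with nothing added the two barriers lie 1.4 kcal/mol apart; this step is itself among the 1,474 steps counted.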